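Read the drawing before anything else: `C/[N:9]=[C:8](\C(F)(F)F)[O:2][c:7]1ccc(C=O)cc1>>C[N:9]([C:8](C(F)(F)F)=[O:2])[c:7]1ccc(C=O)cc1`. On the left, C8 carries a trifluoromethyl group, is double-bonded to N9 and singly bonded to O2. N9 bears a methyl group. O2 leads to C7, a ring carbon with a formyl group para to it. On the right, N9 is bonded to the methyl group, to C8 and to C7, and O2 is bonded to C8 alone.

Which bonds have to change? C7-N9 forms and C7-O2 breaks. O2-C8 rises to a double bond and C8-N9 drops to a single bond. As drawn, from left to right, this step is a Chapman rearrangement.

What could be inferred from the structures alone? The forecaster pictured N9 as a nucleophile attacking the ring carbon C7. It reasoned that a shift across the single carbon C8 should be costly. The forecaster argued that the para formyl group should help the ring take up negative charge. It reasoned that the trifluoromethyl group should weaken N9 as a nucleophile and partly offset that help. The forecaster concluded that these effects should leave the barrier under that of an unactivated ring. The forecaster also expected the step to release energy, because amide conjugation should be stronger than imidate conjugation and the anilide nitrogen should conjugate with the ring.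

Those are only arguments, so what does a number have to specify? Barriers are counted from the reactant at its lowest located minimum; unless something else is named they are given in electronic energy, in the gas phase, at ωB97M-V/def2-TZVP//B3LYP-D3(BJ)/def2-SVP. On that convention, the calculation gives a barrier of 40.4 kcal/mol in electronic energy above the reactant at its lowest located minimum at ωB97M-V/def2-TZVP//B3LYP-D3(BJ)/def2-SVP in the gas phase. The blind forecast of 38.0 kcal/mol for the barrier in electronic energy above the reactant at its lowest located minimum at ωB97M-V/def2-TZVP//B3LYP-D3(BJ)/def2-SVP in the gas phase lies 2.4 kcal/mol under the calculated value.

Now the energy between the two ends of the step. For these two sides, the computed result is a -20.2 kcal/mol reaction energy in electronic energy between the separate, relaxed molecules of the two sides at ωB97M-V/def2-TZVP//B3LYP-D3(BJ)/def2-SVP in the gas phase. The blind forecast of -18.0 kcal/mol for the reaction energy in electronic energy between the separate, relaxed molecules of the two sides at ωB97M-V/def2-TZVP//B3LYP-D3(BJ)/def2-SVP in the gas phase lies 2.2 kcal/mol over the calculated value.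

A sceptic next asks where the count begins. The path has a minimum of its own at the reactant end, and from there the climb comes out as a barrier of 41.5 kcal/mol in electronic energy above the minimum at the reactant end of the path at ωB97M-V/def2-TZVP//B3LYP-D3(BJ)/def2-SVP in the gas phase.

What happens when the structures stay put and the level of theory changes? With the saddle point and the minima on both sides kept as optimised at B3LYP-D3(BJ)/def2-SVP, the barrier in electronic energy above the reactant at its lowest located minimum in the gas phase comes to 41.2 kcal/mol at B3LYP-D3(BJ)/def2-SVP, 40.8 kcal/mol at B3LYP-D3(BJ)/6-31G(d), 45.2 kcal/mol at M06-2X/6-31G(d), 44.0 kcal/mol at M06-2X/def2-TZVP and 40.4 kcal/mol at ωB97M-V/def2-TZVP. Against the geometry's own level, going from B3LYP-D3(BJ)/def2-SVP to B3LYP-D3(BJ)/6-31G(d)//B3LYP-D3(BJ)/def2-SVP, in electronic energy in the gas phase, moves the barrier, counted from the reactant at its lowest located minimum, by 0.3 kcal/mol, which counts as about the same. The same comparison continues with the second functional: going from B3LYP-D3(BJ)/def2-SVP to M06-2X/6-31G(d)//B3LYP-D3(BJ)/def2-SVP, in electronic energy in the gas phase, raises the barrier, counted from the reactant at its lowest located minimum, by 4.0 kcal/mol. With its triple-zeta basis, going from B3LYP-D3(BJ)/def2-SVP to M06-2X/def2-TZVP//B3LYP-D3(BJ)/def2-SVP, in electronic energy in the gas phase, raises the barrier, counted from the reactant at its lowest located minimum, by 2.8 kcal/mol.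

The medium remains to be checked, with two solvents under two continuum models each. For the first solvent, going from the gas phase to a conductor-like polarizable continuum model of toluene at B3LYP-D3(BJ)/def2-SVP, in electronic energy, lowers the barrier, counted from the reactant at its lowest located minimum, by 1.7 kcal/mol. Under its second model, going from the gas phase to the SMD (solvation model based on density) continuum model of toluene at B3LYP-D3(BJ)/def2-SVP, in electronic energy, lowers the barrier, counted from the reactant at its lowest located minimum, by 1.9 kcal/mol. The other solvent comes next: going from the gas phase to a conductor-like polarizable continuum model of acetonitrile at B3LYP-D3(BJ)/def2-SVP, in electronic energy, lowers the barrier, counted from the reactant at its lowest located minimum, by 3.3 kcal/mol. Its second model completes the check: going from the gas phase to the SMD (solvation model based on density) continuum model of acetonitrile at B3LYP-D3(BJ)/def2-SVP, in electronic energy, lowers the barrier, counted from the reactant at its lowest located minimum, by 3.6 kcal/mol.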